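In `COC(=O)Oc1ccc[c:2]([O:4]/[C:5](C)=[N:7]/C)c1>>COC(=O)Oc1ccc[c:2]([N:7](C)[C:5](C)=[O:4])c1` one bond has to be made: C2-N7 forms. One bond has to be broken: C2-O4 breaks. The step drawn here, read from left to right, is a Chapman rearrangement. The reactant is a benzene ring with two substituents, placed meta to each other. One is a methyl carbonate group, attached to the ring through oxygen; it lies outside the labelled atoms, and none of its bonds is among those that change. The other substituent is the reacting part, an imidate, and it stands on the ring carbon C2. C2 is bonded to O4 and O4 is bonded to C5. C5 carries a methyl group and a double bond to N7, and N7 carries a methyl group of its own. The four atoms C2, O4, C5 and N7 therefore form a chain, with C2 and N7 at its two ends, and as drawn those ends are not bonded to each other. C2 bears no hydrogen, and each of its two ring neighbours bears one. N7 bears no hydrogen, and the molecule has no formal charge anywhere. Beside the two bonds named at the start, O4-C5 rises to a double bond and C5-N7 drops to a single bond. The product is an amide, and the new bond joins the two ends of the chain: N7 now bears the ring, its methyl group and C5, while C5 bears O4 as a carbonyl oxygen along with its own methyl group. Counted from the reactant at its lowest located minimum: electronic energies, gas phase, geometries from B3LYP-D3(BJ)/def2-SVP throughout. -3.1 kcal/mol: by so much this step's barrier moves from M06-2X/def2-TZVP, 41.7 kcal/mol, to ωB97M-V/def2-TZVP, 38.6 kcal/mol. The class's own record, 102 steps computed alike: a median move of -3.0 kcal/mol, eight of ten from -3.7 kcal/mol to -2.7 kcal/mol: this step lies inside that span. In eight of ten or more of these steps the class's median, added to the barrier at M06-2X/def2-TZVP, gave the barrier at ωB97M-V/def2-TZVP to within 0.7 kcal/mol: on a next step of the class computed alike allow for that much. Held against this step: the sum, 38.7 kcal/mol, lies 0.1 kcal/mol from the barrier at ωB97M-V/def2-TZVP, 38.6 kcal/mol: inside the allowance.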